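The bonds to be made and broken, named by their atom labels, are read from the reaction as drawn: `Br[c:5]1o[cH:1][cH:2][cH:6]1.C=C[CH:7]=[O:3]>>C=C[C@H:7]1[C@:5]2(Br)O[C@@H:1]([CH:2]=[CH:6]2)[O:3]1`.

As drawn, from left to right, this step is a hetero-Diels-Alder reaction of a diene with a heterodienophile.

The diene `Br[c:5]1[cH:6][cH:2][cH:1]o1` is a furan that carries bromine, its five-membered ring holding the double bonds C5-C6 and C2-C1 with the single bond C6-C2 between them. C5 and C1 are the two ends of this diene, and both stand next to the ring oxygen. The partner `C=C[CH:7]=[O:3]` is acrolein, and its reacting unit is the double bond C7-O3 of the aldehyde group. The product `C=C[C@@H:7]1[O:3][C@@H:1]2[CH:2]=[CH:6][C@@:5]1(Br)O2` is one bicyclic molecule: a ring of six atoms, C5, C6, C2, C1, O3 and C7, spanned from C5 to C1 by the former furan oxygen.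

Two bonds are new on the product side: C5-C7 forms, and C1-O3 forms. No pair of atoms bonded on the left is parted on the right. C7-O3 drops to a single bond, C5-C6 drops to a single bond, C2-C1 drops to a single bond, and C6-C2 rises to a double bond.

At the reacting atoms, C5 carries the bromine, C1 a hydrogen, and C7 a hydrogen and the vinyl group. C1, C5 and C7 are stereocentres in the drawn product.

The two reaction energies told here are taken between the separate, relaxed molecules of the two sides, as the product side's energy less the reactant side's; energies, geometries and harmonic frequencies alike come from B3LYP-D3(BJ)/def2-SVP, gas phase; the class is one in which two molecules become one; each species counts as an ideal gas at 1 atm, 298.15 K. The correction of this step is +17.0 kcal/mol: its reaction energy is 6.5 kcal/mol in electronic energy and 23.5 kcal/mol in free energy. Two molecules end as one, so free motion has turned into vibration: the entropy term alone comes to +14.8 kcal/mol; the remaining +2.2 kcal/mol of the correction comes from zero-point energy and thermal enthalpy. Across all classes, over 22,021 computed steps in which two molecules become one (none larger than 28 non-hydrogen atoms), the corrections centre on a median of +18.1 kcal/mol, with four in five between +16.1 kcal/mol and +19.7 kcal/mol; for a similar step of a class not counted here: add 18.1 kcal/mol to its electronic reaction energy; margin 2.0 kcal/mol. That count is mostly of cycloadditions, though, and a whole class of any kind can lie outside its margin, often at about 15 kcal/mol. In this class by itself 648 steps are counted: a median correction of +18.7 kcal/mol, with four in five from +17.1 kcal/mol to +19.4 kcal/mol; this step lies under that range. The reaction energy in free energy of a further step of this class is estimated by its electronic reaction energy plus 18.7 kcal/mol, the margin being 1.6 kcal/mol, that range's farthest reach from its median; what the margin covers is the correction's spread, not the error of a reaction energy. Here the rule by the count of molecules yields 24.6 kcal/mol and the calculation 23.5 kcal/mol: a gap of 1.1 kcal/mol, inside that rule's margin of 2.0 kcal/mol. Worked with the class's median, 6.5 kcal/mol plus 18.7 kcal/mol comes to 25.2 kcal/mol, 1.7 kcal/mol from the computed 23.5 kcal/mol, outside the class's margin of 1.6 kcal/mol; here the coarser rule comes nearer.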